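Student: What does this step do to its bonds, and how much does its barrier depend on the kind of calculation?

Tutor: Start from the groups on the two carbons as drawn, `N[O:3][CH2:7][CH:8](N)[NH:4]N>>N[O:3][CH:8](N)[CH2:7][NH:4]N`. Sorted by what happens to the bonds, this step stands with steps that start from one molecule, from two public data sets, recomputed alike, in which likewise a carbon-nitrogen bond forms, a carbon-oxygen bond forms, a carbon-nitrogen bond breaks and a carbon-oxygen bond breaks. Of a structure only the changing bonds, and which of them have an atom in common, decide on membership; 10 non-hydrogen atoms is the largest member's size.

The reactant has two carbons, joined to each other. C7 is a methylene carbon and bears O3, an oxygen that carries an amino group on its other side. C8 bears one hydrogen, an amino group and N4. N4 bears one hydrogen and a terminal amino group, and the two nitrogens there make up a hydrazine unit. Reactant and product are isomers, and neither bears a formal charge. Two bonds break, C7-O3 and C8-N4. Two bonds form, C7-N4 and C8-O3. At the saddle point the reacting atoms form a ring of four atoms. In the product, C7 now bears N4, and C8 now bears O3 next to its own amino group.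

Barriers from the minimum at the reactant end of the path, in electronic energy, in the gas phase, on geometries optimised at B3LYP-D3(BJ)/def2-SVP. 78.7 kcal/mol at M06-2X/def2-TZVP, 77.1 kcal/mol at ωB97M-V/def2-TZVP: this step's barrier moves by -1.6 kcal/mol between the two. Eight of ten of the 107 steps of its class computed alike show a move between -3.6 kcal/mol and -0.8 kcal/mol, with a median of -2.1 kcal/mol: this step lies inside that span. For a next step of this class computed alike, add the class's median to its barrier at M06-2X/def2-TZVP and allow 1.5 kcal/mol either way for the barrier at ωB97M-V/def2-TZVP: of the steps counted, eight of ten or more bear that out. If nothing is added, this step's barrier at M06-2X/def2-TZVP is 1.6 kcal/mol off the one at ωB97M-V/def2-TZVP; the class's median added gives a sum of 76.6 kcal/mol, 0.5 kcal/mol away: within the allowance. This step is itself among the 107 steps counted.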